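I start from the drawing: `C[Si](C)(C)C[B:9](C)[CH2:7][C:5]#[N:3]>>C[Si](C)(C)C[B:9](C)[N:3]=[C:5]=[CH2:7]`.

The forecaster thought of the empty p orbital on B9. The step drawn here, read from left to right, is a 1,3 shift of boron from carbon to nitrogen in alpha-boryl nitriles.

I read the left side. B9 carries a methyl group, a trimethylsilylmethyl group and C7. C7 is a methylene carbon joined to C5, and C5 is triply bonded to N3. I read the right side. B9 keeps the methyl group and the trimethylsilylmethyl group. It now sits on N3, and N3, C5 and C7 form a chain of two double bonds that ends in a methylene. So B9-C7 breaks and B9-N3 forms. C7-C5 is drawn single on the left and double on the right. C5-N3 is drawn triple on the left and double on the right. Nothing is added and nothing is lost.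

I go back to the forecaster's line of thought. It reasoned that the empty orbital could lean onto the nitrile pi system while B9-C7 was still largely intact. The forecaster pictured a closed cyclic arrangement of B9, C7, C5 and N3. It reasoned that the two carbon groups on B9 would leave boron strongly electron deficient. The forecaster judged that the silylmethyl group would soften boron slightly and would not block the shift. It expected the cyano group to bend at C5 on the way, at a cost in energy. The forecaster expected a barrier above that of a free allylic boron shift and well below that of a bond homolysis. It expected B9-C7 to be stretched noticeably beyond a normal boron-carbon single bond at the transition state. It expected B9-N3 to stay well longer than the short bond of the product. The forecaster reasoned that bond making and bond breaking would progress in concert, and that the transition state should therefore be central.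

Now the calculation. I take the height of the climb and commit to it. Energies need their terms, so I fix them here: unless something else is named, an energy here is an electronic energy at ωB97M-V/def2-TZVP on geometries from B3LYP-D3(BJ)/def2-SVP in the gas phase and a barrier is counted from the minimum at the reactant end of the path. For the shift of boron the calculation gives a 31.1 kcal/mol barrier above the minimum at the reactant end of the path, in electronic energy at ωB97M-V/def2-TZVP//B3LYP-D3(BJ)/def2-SVP in the gas phase. The blind forecast of 23.0 kcal/mol for the barrier in electronic energy above the minimum at the reactant end of the path at ωB97M-V/def2-TZVP//B3LYP-D3(BJ)/def2-SVP in the gas phase was 8.1 kcal/mol too low. For the two ends of the step I note a reaction energy that comes to 2.2 kcal/mol between the minima at the two ends of the path, in electronic energy at ωB97M-V/def2-TZVP//B3LYP-D3(BJ)/def2-SVP in the gas phase.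

Next the top of the climb. I check that I stand on a true saddle. The optimised structure has a single imaginary frequency of 306i cm-1. Of the stretching of the two forming and breaking bonds in the imaginary mode, B9-C7 makes up 73%. Of the stretching of the two forming and breaking bonds in the imaginary mode, B9-N3 makes up 27%.

I take the bond that breaks. It starts from a B9-C7 distance of 1.61 Å at the reactant end of the path. The optimised saddle structure has a B9-C7 distance of 2.08 Å at the transition state. The forecast of 2.00 Å for B9-C7 was 0.08 Å too short, which counts as a hit.

I take the bond that forms. It ends at a B9-N3 distance of 1.41 Å at the product end of the path. On the way there the structure has a B9-N3 distance of 1.73 Å at the transition state. The forecast of 1.82 Å for B9-N3 was 0.09 Å too long, which counts as a hit.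

How far have the electrons moved? I define my terms: by bond order is meant the Wiberg bond order in the IAO basis, by charge the IAO charge, at B3LYP-D3(BJ)/def2-SVP. I pair the charges atom by atom. On the methylene carbon I set a charge of -0.41 e on C7 at the reactant end of the path against a charge of -0.37 e on C7 at the transition state. On the nitrile nitrogen I set a charge of -0.26 e on N3 at the reactant end of the path against a charge of -0.26 e on N3 at the transition state.

Now the bonds themselves. At the boron end I read a B9-N3 bond order of 0.57 and a B9-C7 bond order of 0.43. Away from boron I read a C7-C5 bond order of 1.38 and a C5-N3 bond order of 2.21. B9-N3 has made 45% of its change in bond order. B9-C7 has made 60% of its change in bond order. On average the two forming and breaking bonds stand at 53% of their change in bond order. Along the path the bonds change in one stage. The blind forecast that the transition state would be central holds: the saddle point is central.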